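A: Start with what the forecaster could see: the drawn structures, the bonds that change, the level, the medium and the question put to it. It saw no number of the calculation: no energy, no length, no bond order. The reaction as drawn is `C[Si](C)(C)C[CH2:3][S:4][S@:5](C)=[O:8]>>C[S:5][OH:8].C[Si](C)(C)C[CH:3]=[S:4]`.

B: Read it for me from the left.

A: The step drawn here, read from left to right, is a syn elimination of a thiosulfinate over five centres, giving a thiocarbonyl compound and a sulfenic acid.

B: Which atoms take part?

A: C3 carries H3 and the trimethylsilylmethyl group, and it is bonded to S4. S4 is bonded to S5, and S5 carries a methyl group and O8. H3-O8 forms, while H3-C3 and S4-S5 break. C3-S4 rises to a double bond and S5-O8 drops to a single bond.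

B: What would somebody make of that with nothing but the drawing?

A: The forecaster reasoned that O8 would reach back and take H3 from C3. It mistakenly thought that the lone pair on S4 should then build the double bond to C3, which in fact comes from the electrons of the H3-C3 bond, and it expected S4-S5 to stretch until it broke.

B: And the height of the climb?

A: The forecaster reasoned that a weak sulfur-sulfur bond would break here in place of the carbon-sulfur bond of a sulfoxide elimination. It expected that stretching this bond would cost little. The barrier should therefore lie below that of the sulfoxide case.

B: And the saddle point?

A: The forecaster pictured H3 in mid-transfer there. H3-O8 would be stretched past its final length and still clearly bonding. S4-S5 would be stretched from its resting value. Both changes should be partial and comparable, and that should put the transition state centrally on the path.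

B: Then the calculation. How high is the barrier?

A: Unless something else is named, an energy here is an electronic energy at ωB97M-V/def2-TZVP on geometries from B3LYP-D3(BJ)/def2-SVP in the gas phase and a barrier is counted from the minimum at the reactant end of the path. On the geometries optimised at B3LYP-D3(BJ)/def2-SVP, the saddle point's and those of the minima on both sides, the barrier in electronic energy above the minimum at the reactant end of the path in the gas phase comes to 15.8 kcal/mol at B3LYP-D3(BJ)/def2-SVP, 16.1 kcal/mol at PBE0-D3(BJ)/def2-SVP, 21.8 kcal/mol at ωB97X-D/6-311+G(d,p), 27.4 kcal/mol at ωB97X-D/def2-TZVP and 27.0 kcal/mol at ωB97M-V/def2-TZVP. The blind forecast of 24.0 kcal/mol for the barrier in electronic energy above the minimum at the reactant end of the path at ωB97M-V/def2-TZVP//B3LYP-D3(BJ)/def2-SVP in the gas phase turned out 3.0 kcal/mol too low.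

B: And the two ends of the step?

A: For those the calculation has a reaction energy of 6.9 kcal/mol at ωB97M-V/def2-TZVP//B3LYP-D3(BJ)/def2-SVP in the gas phase, in electronic energy, between the minima at the two ends of the path.

B: Now the geometry. What happens to the sulfur-sulfur bond?

A: The optimised structures have S4-S5 measuring 2.23 Å at the reactant end of the path and S4-S5 measuring 2.61 Å at the transition state. The forecast of 2.55 Å for S4-S5 turned out 0.06 Å too short, which counts as a hit.

B: And the new bond to the hydrogen?

A: The optimised geometries show H3-O8 measuring 0.99 Å at the product end of the path and H3-O8 measuring 1.24 Å at the transition state. The forecast of 1.30 Å for H3-O8 turned out 0.06 Å too long, which counts as a hit.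

B: The bond that H3 leaves?

A: For that one the computed path has H3-C3 measuring 1.10 Å at the reactant end of the path and H3-C3 measuring 1.36 Å at the transition state.

B: Can you put all of these on one scale?

A: The charges are IAO charges and the bond orders are of Wiberg's kind, in the IAO basis, at B3LYP-D3(BJ)/def2-SVP. The saddle point has an H3-O8 bond order of 0.44 at the transition state, an H3-C3 bond order of 0.44 and an S4-S5 bond order of 0.39. Alongside these stand a C3-S4 bond order of 1.35 and an S5-O8 bond order of 1.10.

B: Do the two breaking bonds move apart along the path?

A: Along the path H3-C3 and S4-S5 change together, and the bond order of H3-C3 at the transition state, 0.44, and that of S4-S5, 0.39, are about the same.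

B: And the path as a whole?

A: Along the path the bonds change in one stage. H3-O8 has made 56% of its change in bond order at the transition state, H3-C3 has made 52% of its change in bond order and S4-S5 has made 47% of its change in bond order. The three forming and breaking bonds have made 51% of their change in bond order on average.

B: So where does the saddle point stand?

A: The blind forecast that the transition state would be central holds: the transition state is central.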